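`C[N+:3]([B-:9](F)(F)[CH2:2][C:8](c1cccc(C#N)c1)=[CH2:7])=[CH2:4]>>C[N:3]([B:9](F)F)[CH2:4][CH2:7][C:8](c1cccc(C#N)c1)=[CH2:2]`

`C[N+:3]([B-:9](F)(F)[CH2:2][C:8](C1CCC1)=[CH2:7])=[CH2:4]>>C[N:3]([B:9](F)F)[CH2:4][CH2:7][C:8](C1CCC1)=[CH2:2]`

The two reactions drawn here belong to one class: read from left to right, each is a transfer of the allyl group from boron to the imine carbon within the adduct of an allylborane with an imine, over a ring of six, giving an aminoborane.

The single change between the two structures is the group on C8: a benzene ring with a cyano group in the 3-cyanophenyl member, a ring of four saturated carbons in the cyclobutyl member. All the rest of the drawing is the same in both. Each reactant carries a formal plus on N3 and a formal minus on B9, and is neutral overall. B9 holds two fluorines and the allyl chain through C2. N3 holds a methyl group and is double-bonded to the methylene carbon C4. The allyl chain runs from C2 through C8 to the terminal methylene C7, with the double bond between C8 and C7.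

In both members, C7-C4 forms and C2-B9 breaks. C7-C8 drops to a single bond, C8-C2 rises to a double bond, and N3-C4 drops to a single bond. The ring of six runs through C7, C4, N3, B9, C2 and C8.

The changed group stands on C8, a ring atom that keeps the same three neighbours throughout and sits directly next to both C7 and C2. In the 3-cyanophenyl member, the cyano group stands further off, meta to the ring carbon bonded to C8. Each product is an uncharged aminoborane: N3 holds the methyl group, B9 with its two fluorines, and a chain through C4 and C7 to C8, which now ends in the terminal methylene C2.

Which barrier is the lower is said only for gaps over 1.0 kcal/mol; the geometries come from B3LYP-D3(BJ)/def2-SVP for both levels; either member's barrier starts from the reactant at its lowest located minimum; all barriers here are electronic energies in the gas phase.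

At B3LYP-D3(BJ)/def2-SVP the calculation gives 4.7 kcal/mol for the 3-cyanophenyl member and 4.0 kcal/mol for the cyclobutyl member; the gap, 0.7 kcal/mol, is too close to call.

For the 3-cyanophenyl member the barrier at ωB97M-V/def2-TZVP is 8.9 kcal/mol, for the cyclobutyl member it is 7.1 kcal/mol; between the two lies a gap of 1.8 kcal/mol, the cyclobutyl member being the lower.

From B3LYP-D3(BJ)/def2-SVP to ωB97M-V/def2-TZVP the 3-cyanophenyl member's barrier moves by +4.2 kcal/mol and the cyclobutyl member's by +3.1 kcal/mol; the cyclobutyl member's barrier less the 3-cyanophenyl member's makes a gap of -0.7 kcal/mol before the change and of -1.8 kcal/mol after, a move of 1.1 kcal/mol.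

For the 213 pairs counted in this class, which 158 reactions make up, barriers move by 3.8 kcal/mol in the median, gaps by 0.5 kcal/mol, each taken without its sign; in eight of ten pairs the gap moves by 0.9 kcal/mol at most; taken over the 136 pairs whose gap is called at B3LYP-D3(BJ)/def2-SVP: the same order at ωB97M-V/def2-TZVP in 130, the other order in none, too close to call in 6; the class's count takes in this pair too.

Turning to a further pair of the class, the gap at B3LYP-D3(BJ)/def2-SVP stands for the gap at ωB97M-V/def2-TZVP, give or take 0.9 kcal/mol in eight cases of ten; a single barrier is another matter: its median move, 3.8 kcal/mol, is at least twice the gap's, 0.5 kcal/mol; these numbers are on the change of level alone, not on how true either level is.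

Worked on this pair: a move of 1.1 kcal/mol, beyond the allowance of 0.9 kcal/mol; at B3LYP-D3(BJ)/def2-SVP the two are too close to call; at ωB97M-V/def2-TZVP the cyclobutyl member has the lower barrier.

How often such an estimate holds was counted on some computed cases of the class; for further cases it may hold less often.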